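Which bonds change, and between which named atoms, in `C[C:1]([CH3:4])=[CH:9][CH-:7][N+:6]#[C:3]c1ccco1>>C[C:1](=[CH2:4])/[CH:9]=[CH:7]\[N:6]=[CH:3]\c1ccco1`?

C3 carries a furan ring through the ring carbon next to oxygen and is triply bonded to N6, while C4 is one of the two methyl groups on C1. The step drawn here, read from left to right, is a [1,6] shift of hydrogen from a methyl group, cis to the dipole on the far carbon of the vinyl group, to the nitrile carbon of a C-vinyl nitrile ylide, giving a 2-azatriene.

The reactant is neutral overall, with a formal plus charge on N6 and a formal minus charge on C7. C7 bears one hydrogen, and C9, which also bears one hydrogen, links C7 to C1 through its double bond to C1. H4 passes from C4 to C3: the H4-C4 bond breaks and the H4-C3 bond forms. C4-C1 rises to a double bond, which makes C4 a methylene end. C1-C9 drops to a single bond, and C9-C7 rises to a double bond. N6 and C3 are drawn triply bonded in the reactant and doubly bonded in the product, where C3 bears the former H4 and the furan ring. The product carries no formal charges. As drawn, C1 and N6 stand cis across C9-C7, and C7 and the furan ring stand trans across the double bond between N6 and C3.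

Each barrier stands above the reactant at its lowest located minimum; every structure stays as optimised in the gas phase; a solvent model changes the energy alone; barriers are told in electronic energy, at B3LYP-D3(BJ)/def2-SVP. This step has a barrier of 14.5 kcal/mol in a conductor-like polarizable continuum model of acetonitrile and one of 15.1 kcal/mol in the SMD (solvation model based on density) continuum model of acetonitrile, and the shift is +0.6 kcal/mol. Looking at all 166 counted steps of this class, the barrier shifts by a median of +0.6 kcal/mol, in eight of ten steps by +0.5 kcal/mol to +0.8 kcal/mol; this step is one of the counted; it lies within that span. As for a further step of this class, the class's rule gives that step's barrier in the SMD model of acetonitrile as the one in the conductor-like model of acetonitrile plus 0.6 kcal/mol; the margin that goes with the estimate is 0.2 kcal/mol, the farthest that the span runs from its median; the margin is on the shift alone, not on how true either model is. For the step at hand, 14.5 kcal/mol plus 0.6 kcal/mol gives 15.1 kcal/mol, the very value computed in the SMD model of acetonitrile, to the tenth; had nothing been added, 0.6 kcal/mol would lie between the two.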